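`C[C:7](C)=[O+:5][O-:2].COCC1([SH:6])CC1`

Start with what is drawn, and trust only that. In the carbonyl oxide, C7 carries two methyl groups and a double bond to O5; O5 bears the formal positive charge and is joined to O2, which bears the formal negative charge. In the thiol, S6 carries H6 and is joined to a ring carbon. The ring has three members, and the carbon in question also bears a methoxymethyl group. The reaction as drawn runs `C[C:7](C)=[O+:5][O-:2].COCC1([SH:6])CC1>>COCC1([S:6][C:7](C)(C)[O:5][OH:2])CC1`.

As drawn, from left to right, this step is an addition of the S-H bond of a single thiol molecule across a carbonyl oxide, computed in the gas phase.

Now the drawing, bond by bond. C7-S6 forms. O2-H6 forms. S6-H6 breaks. C7-O5 drops to a single bond. H6 thus moves from S6 to O2, and S6 becomes bonded to C7. The product keeps O5 joined to O2, and the ring and the methoxymethyl group stand unchanged on both sides. A drawing says what changes; when it changes and at what cost is for the calculation to say. Unless the sentence names something else, read every energy as electronic energy at B3LYP-D3(BJ)/def2-SVP in the gas phase and every barrier as measured from the complex of the two partners. By bond order is meant the Wiberg bond order in the IAO basis, by charge the IAO charge.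

Where does the transition state lie? The transition state is reached at 25% of the stretch of the path in which the bonds change. At that place, what do S6-H6, O2-H6 and C7-S6 measure? 25% of the way along the stretch of the path in which the bonds change, the electronic energy at B3LYP-D3(BJ)/def2-SVP in the gas phase lies 5.8 kcal/mol above the complex of the two partners; C7-S6 measures 2.77 Å (bond order 0.20), O2-H6 measures 1.42 Å (0.29), S6-H6 measures 1.50 Å (0.67).

How high is the summit? The calculation returns a barrier of 5.8 kcal/mol at B3LYP-D3(BJ)/def2-SVP in the gas phase, in electronic energy, above the complex of the two partners. A second opinion comes as a barrier of 8.1 kcal/mol at ωB97M-V/def2-TZVP//B3LYP-D3(BJ)/def2-SVP in the gas phase, in electronic energy, above the complex of the two partners.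

Is this transition state early or late? Early or late is judged here by the bond orders: on average the three forming and breaking bonds have come 26% of their way at the transition state (early under 40%, late over 60%), which makes it early; the place on the way, in per cent of the stretch, is a second measure.

The path runs in one stage. Do O2-H6 and S6-H6 really change as a pair, or does one wait for the other? Along the path O2-H6 and S6-H6 change together. And at the transition state itself? O2-H6 and S6-H6 are about equally far along at the transition state. By what point has each made half of its change? O2-H6 has made half of its change by 30% of the stretch of the path in which the bonds change, and S6-H6 has made half of its change by 30% of that stretch. And the new bond to sulfur, C7-S6? C7-S6 has made half of its change by 39% of that stretch.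

What remains of S6-H6 towards the close of the stretch, and what does C7-S6 measure there? 99% of the way along the stretch of the path in which the bonds change, the electronic energy at B3LYP-D3(BJ)/def2-SVP in the gas phase lies 18.4 kcal/mol below the complex of the two partners; C7-S6 measures 2.02 Å (bond order 0.85), O2-H6 measures 0.99 Å (0.78), S6-H6 measures 2.19 Å (0.11).

The point at 99% of that stretch is not the path's end: its energy stands 5.6 kcal/mol above the minimum at the product end of the path. Over the whole step the calculation gives a reaction energy of -24.0 kcal/mol at B3LYP-D3(BJ)/def2-SVP in the gas phase, in electronic energy, between the minima at the two ends of the path.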